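`C[N+:2](C)([O-:7])[CH2:9]/[CH:4]=[CH:8]/c1ccncc1>>C[N:2](C)[O:7][C@H:8](c1ccncc1)[CH:4]=[CH2:9]`

`C[N+:2](C)([O-:7])[CH2:9]/[CH:4]=[CH:8]/c1ccc(C#N)cc1>>C[N:2](C)[O:7][C@@H:8](c1ccc(C#N)cc1)[CH:4]=[CH2:9]`

The two reactions shown share their class: either one, taken from left to right as drawn, is a [2,3]-Meisenheimer rearrangement of an allylic amine oxide.

Same frame in both members: a chain of five labelled atoms, O7, N2, C9, C4, C8, with two methyl groups on N2 and a six-membered ring on C8. On the left-hand side of the 4-pyridyl member and of the 4-cyanophenyl member alike stands the amine oxide. N2 carries a formal positive charge and O7, bonded to N2 alone, a formal negative one. N2 is also bonded to the methylene carbon C9, C9 to C4, and C4 to C8 by a double bond, drawn trans. The right-hand side is an uncharged molecule in which O7 stands between N2 and C8, and C9 is a methylene end. C8 there carries a hydrogen, O7, C4 and the ring, and is drawn with a defined configuration.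

Bond changes, told once for both: C8-O7 forms and C9-N2 breaks. C4-C9 rises to a double bond, and C8-C4 drops to a single bond.

One group changes: the ring on C8. The 4-pyridyl member has a pyridine ring with its nitrogen at the para position; the 4-cyanophenyl member has a benzene ring with a cyano group at that position. On both sides of each reaction this group is bonded directly to C8, an atom whose bonds change. The point of difference itself lies three ring bonds from the ring carbon attached to C8.

Which member has the lower, that is the more negative, reaction energy is said only for differences above 1.0 kcal/mol; the same structures, those optimised in the gas phase, are used in both media; one definition serves both members: right-hand side less left-hand side, taken between the reactant and the product, each at its lowest located minimum; the four reaction energies are electronic energies, computed at B3LYP-D3(BJ)/def2-SVP.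

The 4-pyridyl member has a reaction energy of -12.8 kcal/mol in the gas phase, the 4-cyanophenyl member one of -11.5 kcal/mol: the 4-pyridyl member is lower in reaction energy by 1.3 kcal/mol.

Taken in a conductor-like polarizable continuum model of acetonitrile, the reaction energy is -5.1 kcal/mol in the 4-pyridyl member's case and -2.9 kcal/mol in the 4-cyanophenyl member's; the difference comes to 2.2 kcal/mol, and the lower value belongs to the 4-pyridyl member.

Run the 4-cyanophenyl member's reaction forwards and the 4-pyridyl member's backwards, on paper: the energy of that exchange is the 4-cyanophenyl member's reaction energy less the 4-pyridyl member's.

Between the gas phase and the conductor-like model of acetonitrile the shifts in reaction energy are +7.7 kcal/mol for the 4-pyridyl member, +8.6 kcal/mol for the 4-cyanophenyl member; with its sign, the difference is +1.3 kcal/mol before and +2.2 kcal/mol after the change, 0.9 kcal/mol apart.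

The count for this class covers 40 pairs built from 31 reactions: a pair's difference changes by a median of 0.7 kcal/mol, against 7.6 kcal/mol for a reaction energy alone, both as sizes; in eight pairs out of ten the change is 1.0 kcal/mol or less; a lower member is named in the gas phase in 22 pairs; in the conductor-like model of acetonitrile that member stays lower in 20, gives way in none, and the call is too close in 2; this pair is part of that count.

Given a further pair from this class, the difference in the gas phase is kept as the estimate in the conductor-like model of acetonitrile, with 1.0 kcal/mol either way covering eight cases out of ten; in 20 of the 22 ranked pairs the lower member stays the same; single reaction energies are shifted at least twice as much, 7.6 kcal/mol against 0.7 kcal/mol in the median; the counts compare one setting with the other and give no verdict on the continuum model.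

Carried over unchanged, this pair's difference would be off by 0.9 kcal/mol, within the 1.0 kcal/mol allowed; the 4-pyridyl member stays the lower member, in the gas phase and in the conductor-like model of acetonitrile.

How often such an estimate holds was counted on some computed cases of the class; for further cases it may hold less often.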